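`CCC[C@H:6]1C[CH:8]=[CH:3][CH:7]=[CH:5]1`

Two bonds to one hydrogen define this step: H6-C6 breaks and H6-C8 forms. In the reactant `CCC[C@H:6]1C[CH:8]=[CH:3][CH:7]=[CH:5]1`, H6 stands on C6, the ring carbon that also carries the propyl chain. C6 is joined to C5, and from there the diene runs through C7 and C3 to C8. In the product `CCC[C:6]1=[CH:5][CH:7]=[CH:3][CH2:8]C1`, the former H6 stands on C8, at the other end of that chain of five carbon atoms. The double bonds are redrawn along with it. C6-C5 rises to a double bond and C5-C7 drops to a single bond; C7-C3 rises to a double bond and C3-C8 drops to a single bond. The six-membered carbon ring and the propyl chain stay as they are, and C6 is a stereocentre in the reactant only.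

The whole change is `CCC[C@H:6]1C[CH:8]=[CH:3][CH:7]=[CH:5]1>>CCC[C:6]1=[CH:5][CH:7]=[CH:3][CH2:8]C1`, a single step with one saddle point. That saddle point and the minima on both sides were optimised at B3LYP-D3(BJ)/def2-SVP; the two other levels considered are single points on those structures. What is open is this: how high is the barrier to moving H6 from C6 to C8, and how far does the number depend on the level at which it is evaluated?

A convention is needed before any energy is quoted: barriers are counted from the reactant at its lowest located minimum; unless something else is named they are given in electronic energy, in the gas phase, at B3LYP-D3(BJ)/def2-SVP.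

For the hydrogen shift the calculation finds that, keeping the structures of the saddle point and of the minima on both sides as B3LYP-D3(BJ)/def2-SVP gave them, the barrier in electronic energy above the reactant at its lowest located minimum in the gas phase is 40.3 kcal/mol at B3LYP-D3(BJ)/def2-SVP, 40.6 kcal/mol at B3LYP/def2-SVP and 42.1 kcal/mol at ωB97X-D/def2-SVP.

The reaction energies are a separate matter. The geometry's own level yields a reaction energy of -3.5 kcal/mol in electronic energy between the separate, relaxed molecules of the two sides at B3LYP-D3(BJ)/def2-SVP in the gas phase. The single points return a reaction energy of -3.5 kcal/mol in electronic energy between the separate, relaxed molecules of the two sides at B3LYP/def2-SVP//B3LYP-D3(BJ)/def2-SVP in the gas phase. The remaining level comes to a reaction energy of -3.5 kcal/mol in electronic energy between the separate, relaxed molecules of the two sides at ωB97X-D/def2-SVP//B3LYP-D3(BJ)/def2-SVP in the gas phase.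

There remain the shifts in the barrier against the geometry's own level, for this one saddle point and these levels alone. Taking the levels in the same order, in electronic energy in the gas phase, the change from B3LYP-D3(BJ)/def2-SVP to B3LYP/def2-SVP//B3LYP-D3(BJ)/def2-SVP moves the barrier, counted from the reactant at its lowest located minimum, by 0.3 kcal/mol, which counts as about the same. For the third level, in electronic energy in the gas phase, the change from B3LYP-D3(BJ)/def2-SVP to ωB97X-D/def2-SVP//B3LYP-D3(BJ)/def2-SVP raises the barrier, counted from the reactant at its lowest located minimum, by 1.8 kcal/mol.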